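Question: for the cycloaddition `N#C[c:7]1[cH:6][cH:4]o[cH:9]1.COC(=O)[CH:2]=[CH2:3]>>COC(=O)[C@H:2]1[C@H:4]2O[C@H:9]([C:7](C#N)=[CH:6]2)[CH2:3]1`, how high is the barrier at each of the levels applied to one set of optimised structures?

Answer. The bonds change within a ring of six atoms at the saddle point: C2, C3, C9, C7, C6 and C4. Four of them, C4, C6, C7 and C9, belong to the furan `N#C[c:7]1[cH:6][cH:4]o[cH:9]1`, whose cyano group stands on C7. The other two, C2 and C3, are the alkene carbons of `[CH2:3]=[CH:2]C(=O)OC`; C2 carries the ester group and C3 is the methylene end. Two new bonds form, C4-C2 and C9-C3. C4-C6 drops to a single bond, C7-C9 drops to a single bond, and C2-C3 drops to a single bond. C6-C7 rises to a double bond. The product `COC(=O)[C@@H:2]1[CH2:3][C@@H:9]2O[C@H:4]1[CH:6]=[C:7]2C#N` is bicyclic, with the ring oxygen bridging C4 and C9. The saddle point is the exo one, and the acrylate is s-cis in it.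

The saddle point and the minima on both sides were optimised at B3LYP-D3(BJ)/def2-SVP in the gas phase; each further level is a single point on those structures. What does each level give for the barrier, and what for the reaction energy? By how much does each barrier differ from that of the geometry's own level?

A convention comes before any energy: barriers are counted from the separated molecules; unless something else is named they are given in electronic energy, in the gas phase, at B3LYP-D3(BJ)/def2-SVP. For the barriers, keeping the structures of the saddle point and of the minima on both sides as B3LYP-D3(BJ)/def2-SVP gave them, the barrier in electronic energy above the separated molecules in the gas phase is 14.8 kcal/mol at B3LYP-D3(BJ)/def2-SVP, 13.9 kcal/mol at B3LYP-D3(BJ)/6-31G(d), 11.1 kcal/mol at PBE0-D3(BJ)/def2-SVP and 19.0 kcal/mol at ωB97X-D/6-311+G(d,p).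

The reaction energies are taken in the same order of levels. The geometry's own level yields a reaction energy of -10.8 kcal/mol in electronic energy between the separate, relaxed molecules of the two sides at B3LYP-D3(BJ)/def2-SVP in the gas phase. With the second basis set the calculation finds a reaction energy of -12.8 kcal/mol in electronic energy between the separate, relaxed molecules of the two sides at B3LYP-D3(BJ)/6-31G(d)//B3LYP-D3(BJ)/def2-SVP in the gas phase. The next single point has a reaction energy of -20.0 kcal/mol in electronic energy between the separate, relaxed molecules of the two sides at PBE0-D3(BJ)/def2-SVP//B3LYP-D3(BJ)/def2-SVP in the gas phase. The remaining one comes out with a reaction energy of -14.5 kcal/mol in electronic energy between the separate, relaxed molecules of the two sides at ωB97X-D/6-311+G(d,p)//B3LYP-D3(BJ)/def2-SVP in the gas phase.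

Now the shifts of the barrier against the geometry's own level. In electronic energy in the gas phase, the change from B3LYP-D3(BJ)/def2-SVP to B3LYP-D3(BJ)/6-31G(d)//B3LYP-D3(BJ)/def2-SVP moves the barrier, counted from the separated molecules, by 0.9 kcal/mol, which counts as about the same. In electronic energy in the gas phase, the change from B3LYP-D3(BJ)/def2-SVP to PBE0-D3(BJ)/def2-SVP//B3LYP-D3(BJ)/def2-SVP lowers the barrier, counted from the separated molecules, by 3.7 kcal/mol. In electronic energy in the gas phase, the change from B3LYP-D3(BJ)/def2-SVP to ωB97X-D/6-311+G(d,p)//B3LYP-D3(BJ)/def2-SVP raises the barrier, counted from the separated molecules, by 4.2 kcal/mol.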